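Student: Which bonds change in this step, and what stands on each side of it?

Tutor: Take the drawing and look at the groups on and next to the reacting atoms: `CN(C)C(=O)[CH2:3][C:6](C)(C)[Se@:4](C)=[O:2]>>CN(C)C(=O)[CH:3]=[C:6](C)C.C[Se:4][OH:2]`. The step drawn here, read from left to right, is a selenoxide syn elimination.

The left side is one molecule, `CN(C)C(=O)[CH2:3][C:6](C)(C)[Se@:4](C)=[O:2]`. The reacting atoms are H3, C3, C6, Se4 and O2. C3 is a methylene carbon bearing the carbonyl carbon of a dimethylamide group, and H3 is one of its two hydrogens. C6, the neighbouring carbon, bears two methyl groups and Se4. Se4 is drawn as a stereocentre; besides C6 it holds a methyl group and O2, and its bond to O2 is drawn double.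

The right side is two molecules. One is `C[C:6](C)=[CH:3]C(=O)N(C)C`, an amide that contains C3 and C6. The other is `C[Se:4][OH:2]`, which contains Se4, O2 and H3, and in which selenium is drawn with no stereocentre.

Between the two sides, H3-O2 forms, and it is the one new bond between atoms that were apart on the left. H3-C3 breaks and C6-Se4 breaks. C3-C6 rises to a double bond. The selenium-oxygen link, drawn double on the left, is drawn single on the right.

Both reaction energies are taken between the separate, relaxed molecules of the two sides, the reactant side's energy being taken off the product side's; the geometries, the harmonic frequencies and the energies all come from one level, B3LYP-D3(BJ)/def2-SVP in the gas phase; in this class one molecule becomes two. This step's reaction energy: 1.1 kcal/mol in electronic energy, -1.0 kcal/mol with zero-point energy; the correction is -2.1 kcal/mol. The correction is a change in zero-point energy, the energy that every vibration keeps even at absolute zero: one molecule ends as two, so some vibrations have turned into free motion, and the product side holds less zero-point energy. For the 8,144 computed steps of whatever class in which one molecule becomes two, the largest with 24 non-hydrogen atoms, the corrections centre on a median of -3.8 kcal/mol, with four in five between -5.0 kcal/mol and -2.4 kcal/mol; a step of an unknown class can go by this: take 3.8 kcal/mol off its electronic reaction energy, give or take 1.4 kcal/mol. Among 106 counted steps of this class the median correction is -2.3 kcal/mol; -2.7 kcal/mol to -1.9 kcal/mol holds four in five; this step lies inside that range. To estimate the reaction energy with zero-point energy of a further step of this class, take 2.3 kcal/mol off its electronic reaction energy and allow 0.4 kcal/mol, as far as that range reaches from the median; such a margin covers the correction alone and says nothing of how accurate either reaction energy is. This step by the coarser rule: -2.7 kcal/mol, against -1.0 kcal/mol from the calculation, a gap of 1.7 kcal/mol, outside that rule's margin of 1.4 kcal/mol. By the class's median, 1.1 kcal/mol less 2.3 kcal/mol, the estimate for this step is -1.2 kcal/mol: a gap of 0.2 kcal/mol to the computed -1.0 kcal/mol, inside the class's margin of 0.4 kcal/mol; on this step the class's rule is the closer of the two.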